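Look at the step as drawn, `C/[CH:4]=[N:8]\O.O=[CH:5][OH:9]>>C[CH:4]([N:8](O)[CH:5]=O)[OH:9]`. On the left, C4 carries a methyl group and a hydrogen and stands in a double bond to N8, and N8 carries a hydroxyl group. In the partner, C5 carries a hydrogen and a doubly bonded oxygen, and O9 is the oxygen of its hydroxyl group. What has to change? You can read it off the right-hand side: N8-C5 forms, C4-O9 forms, C5-O9 breaks, and C4-N8 drops to a single bond. At the saddle point, C4, N8, C5 and O9 form a ring of four atoms.

That saddle point and the minima on both sides were optimised at B3LYP-D3(BJ)/def2-SVP, and every other level you meet here is a single point on those geometries. So what do you want to know? How high does the saddle point stand, and how far does that number differ from level to level? The level is B3LYP-D3(BJ)/def2-SVP in the gas phase and the energies are given in electronic energy, unless something else is named; a barrier is counted from the separated molecules.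

Start where the geometries were found: the calculation gives a barrier in electronic energy above the separated molecules at B3LYP-D3(BJ)/def2-SVP in the gas phase that comes to 43.9 kcal/mol. Now take the dispersion term away and ask again. Single points on those geometries give a barrier in electronic energy above the separated molecules at B3LYP/def2-SVP//B3LYP-D3(BJ)/def2-SVP in the gas phase that comes to 48.3 kcal/mol. As for that term itself, at B3LYP-D3(BJ)/def2-SVP, in electronic energy, the D3(BJ) dispersion term lowers the barrier, counted from the separated molecules, by 4.4 kcal/mol.

Last, change both the functional and the basis set. What number comes then? Single points on those same geometries give a barrier in electronic energy above the separated molecules at ωB97M-V/def2-TZVP//B3LYP-D3(BJ)/def2-SVP in the gas phase that comes to 47.0 kcal/mol. And the shift? Going from B3LYP-D3(BJ)/def2-SVP to ωB97M-V/def2-TZVP//B3LYP-D3(BJ)/def2-SVP, in electronic energy in the gas phase, raises the barrier, counted from the separated molecules, by 3.1 kcal/mol.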